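`C/[CH:4]=[N+:3](/C)[O-:2].CO/[CH:1]=[CH:9]/C#N`

C4 carries a methyl group and a hydrogen and is double-bonded to N3. N3 carries a second methyl group and O2, with the formal plus on nitrogen and the formal minus on O2. On the other partner, C1 and C9 share the double bond, C1 carries a methoxy group and C9 a cyano group. As drawn: `C/[CH:4]=[N+:3](/C)[O-:2].CO/[CH:1]=[CH:9]/C#N>>CO[C@H:1]1[O:2][N:3](C)[C@@H:4](C)[C@@H:9]1C#N`.

As drawn, from left to right, this step is a 1,3-dipolar cycloaddition of a nitrone to an alkene.

Two bonds form, C4-C9 and O2-C1, and the product holds a five-membered ring of C1, O2, N3, C4 and C9. C4-N3 drops to a single bond, and C9-C1 drops to a single bond.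

How high should the barrier be from the structures alone? The forecaster reasoned that the cyano group should bring the barrier below that of an unactivated alkene. It reasoned that the methoxy group should partly counteract this. The forecaster expected a barrier somewhat below that of a plain alkene, and it expected no dramatically low one. The forecaster judged the step clearly exothermic because two pi bonds would give way to two sigma bonds. It expected lost conjugation in both partners to moderate the gain.

Counting convention for everything below: unless something else is named, barriers are counted from the separated molecules and given in electronic energy, in the gas phase, at ωB97M-V/def2-TZVP//B3LYP-D3(BJ)/def2-SVP. The calculation gives a barrier that comes to 9.3 kcal/mol in electronic energy above the separated molecules at ωB97M-V/def2-TZVP//B3LYP-D3(BJ)/def2-SVP in the gas phase. The blind forecast of 14.0 kcal/mol for the barrier in electronic energy above the separated molecules at ωB97M-V/def2-TZVP//B3LYP-D3(BJ)/def2-SVP in the gas phase turned out 4.7 kcal/mol too high.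

Now up the ladder of energy kinds for the same saddle point. The first rung is a barrier that comes to 10.7 kcal/mol in electronic energy with zero-point energy above the separated molecules at ωB97M-V/def2-TZVP//B3LYP-D3(BJ)/def2-SVP in the gas phase. The enthalpy of activation is the enthalpy of the transition state minus that of the starting species, meaning electronic energy plus zero-point and thermal terms. The next rung is a barrier that comes to 9.9 kcal/mol in enthalpy above the separated molecules at ωB97M-V/def2-TZVP//B3LYP-D3(BJ)/def2-SVP in the gas phase. Then comes free energy, starting with a barrier that comes to 24.1 kcal/mol in free energy (harmonic, 1 atm) above the separated molecules at ωB97M-V/def2-TZVP//B3LYP-D3(BJ)/def2-SVP in the gas phase. Treating the low modes differently gives a barrier that comes to 24.3 kcal/mol in free energy (low modes after Grimme, 1 atm) above the separated molecules at ωB97M-V/def2-TZVP//B3LYP-D3(BJ)/def2-SVP in the gas phase. Switching the standard state as well gives a barrier that comes to 22.4 kcal/mol in free energy (low modes after Grimme, 1 M) above the separated molecules at ωB97M-V/def2-TZVP//B3LYP-D3(BJ)/def2-SVP in the gas phase. Its harmonic counterpart is a barrier that comes to 22.2 kcal/mol in free energy (harmonic, 1 M) above the separated molecules at ωB97M-V/def2-TZVP//B3LYP-D3(BJ)/def2-SVP in the gas phase.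

All of those start from the separated molecules. The two partners also form a complex at the reactant end of the path, and the count can start there. Counted from that complex, the saddle point sits at a barrier that comes to 18.5 kcal/mol in electronic energy above the complex of the two partners at ωB97M-V/def2-TZVP//B3LYP-D3(BJ)/def2-SVP in the gas phase. The same zero, in free energy, yields a barrier that comes to 21.2 kcal/mol in free energy (low modes after Grimme, 1 M) above the complex of the two partners at ωB97M-V/def2-TZVP//B3LYP-D3(BJ)/def2-SVP in the gas phase.

How far apart do the two zeros lie? Counted from the complex of the two partners the barrier in electronic energy at B3LYP-D3(BJ)/def2-SVP in the gas phase is 11.7 kcal/mol higher than counted from the separated molecules. One caution: in a basis of this size each partner borrows the other's basis functions once the two are close, which lowers the complex and the transition state by a few kcal/mol against the separated molecules (basis-set superposition).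

Now where the step leads. The step has a reaction energy that comes to -33.4 kcal/mol in electronic energy between the separate, relaxed molecules of the two sides at ωB97M-V/def2-TZVP//B3LYP-D3(BJ)/def2-SVP in the gas phase. The blind forecast of -26.0 kcal/mol for the reaction energy in electronic energy between the separate, relaxed molecules of the two sides at ωB97M-V/def2-TZVP//B3LYP-D3(BJ)/def2-SVP in the gas phase turned out 7.4 kcal/mol too high. Its path has a reaction energy that comes to -21.4 kcal/mol in electronic energy between the minima at the two ends of the path at ωB97M-V/def2-TZVP//B3LYP-D3(BJ)/def2-SVP in the gas phase. That path also has a reaction energy that comes to -14.1 kcal/mol in electronic energy between the minima at the two ends of the path at B3LYP-D3(BJ)/def2-SVP in the gas phase.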